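A: The forecaster thought at once of an allyl group walking from oxygen to carbon through a folded ring of reacting atoms. Here is the step as drawn: `NC(=O)[c:7]1[cH:6][cH:3][cH:10][c:11]([O:2][CH2:5][CH:12]=[CH2:4])[cH:9]1>>NC(=O)[C:7]1=[CH:6][CH:3]=[CH:10][C:11](=[O:2])[C@@H:9]1[CH2:4][CH:12]=[CH2:5]`.

B: Read me the structures before anything else.

A: The reactant `[CH2:4]=[CH:12][CH2:5][O:2][c:11]1[cH:10][cH:3][cH:6][c:7](C(N)=O)[cH:9]1` has a benzene ring with an allyl ether on C11 and a carboxamide on C7. C9 lies between those two ring carbons. C9-C4 forms, O2-C5 breaks, and the product `[CH2:5]=[CH:12][CH2:4][C@H:9]1[C:11](=[O:2])[CH:10]=[CH:3][CH:6]=[C:7]1C(N)=O` has a ketone at C11 and a tetrahedral C9.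

B: What did the forecaster make of the cost?

A: The forecaster reasoned that C9 must give up its place in the conjugated ring and become tetrahedral, which it thought would make the step expensive. It reasoned that the carboxamide next to C9 would pull some electron density away from the attacked carbon, so that no help should come from it. The forecaster also counted a cost for freezing the flexible allyl ether into the ring shape. The barrier was therefore expected at the upper end for rearrangements of this kind.

B: And the geometry?

A: The forecaster argued that the carbon-oxygen bond should be further along, helped by the carbonyl that it pictured developing at C11. The forecaster thought the new carbon-carbon bond would still be long, since the ring carbon should resist pyramidalizing. Both distances were expected to lie away from their end values, so the transition state should sit in the middle of the coordinate.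

B: Then to the optimised saddle point. What shape has it?

A: Six labelled atoms form a ring, a chair, and there is a single imaginary frequency of 364i cm-1. The new bond appears with C9-C4 measuring 2.20 Å at the transition state, on its way to C9-C4 measuring 1.58 Å at the product end of the path. The blind forecast of 2.25 Å for C9-C4 at the transition state came out 0.05 Å too long, which counts as a hit.

B: And the ether bond?

A: It starts with O2-C5 measuring 1.43 Å at the reactant end of the path, and the saddle point has O2-C5 measuring 2.13 Å at the transition state. On that distance, the forecast of 1.95 Å for O2-C5 came out 0.18 Å too short.

B: How far have the two bonds come electronically?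

A: A convention beforehand: charges are IAO charges and bond orders are Wiberg bond orders in the IAO basis, at B3LYP-D3(BJ)/def2-SVP. By that count C9-C4 has covered 39% of the way to its product bond order at the transition state, and O2-C5 has covered 69% of the way to its product bond order. Across the pair, the two forming and breaking bonds have made 54% of their change in bond order on average. As to where the saddle point lies on the path, the blind forecast that the transition state would be central holds: the transition state is central.

B: How high is it?

A: The energy convention: barriers are counted from the reactant at its lowest located minimum; unless something else is named they are given in free energy (low modes after Grimme, 1 atm), in the gas phase, at PBE0-D3(BJ)/def2-TZVP//B3LYP-D3(BJ)/def2-SVP. The calculation arrives at a barrier in free energy (low modes after Grimme, 1 atm) above the reactant at its lowest located minimum at PBE0-D3(BJ)/def2-TZVP//B3LYP-D3(BJ)/def2-SVP in the gas phase that comes to 33.3 kcal/mol. The blind forecast of 33.0 kcal/mol for the barrier in free energy (low modes after Grimme, 1 atm) above the reactant at its lowest located minimum at PBE0-D3(BJ)/def2-TZVP//B3LYP-D3(BJ)/def2-SVP in the gas phase came out 0.3 kcal/mol too low, which counts as a hit.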